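We start with the groups around the reacting atoms in this drawing: `COC(=O)[C:4]1=[CH:9][C@@H:7]2C[C@H](C=O)[C@H:1]1[O:3][C:8]2=O>>COC(=O)[C:4]1=[CH:1][C@@H](C=O)C[CH:7]=[CH:9]1.O=[C:8]=[O:3]`. C4 carries the methyl ester and is double-bonded to C9. C7 stands on the other side of C9 and carries C8, the lactone carbonyl carbon. C1 carries O3, and O3 is joined to C8, so a bridge of O3 and C8 links C1 and C7. The aldehyde group sits on the ring carbon next to C1, and a methylene sits next to C7. The carbon ring of the reactant has six members.

Two bonds break, C7-C8 and C1-O3, and O3 and C8 leave as carbon dioxide. C4-C1 and C7-C9 each rise to a double bond, C9-C4 drops to a single bond, and O3-C8 rises to a double bond.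

As drawn, from left to right, this step is a retro-Diels-Alder loss of carbon dioxide from the bicyclic adduct of a 2-pyrone and an alkene.

The forecaster pictured one transition state for the two breaking bonds. It reasoned that the ester group on C4 would take up electron density at the C4 and C1 end. It expected this to lower the barrier somewhat. It thought the bicycle of the reactant would help keep the barrier down.

The forecaster reasoned that two strong bonds would be lost. It reasoned that carbon dioxide would pay this back, with the bicycle relieved and a diene formed in conjugation with the ester group. The forecaster expected the step to run downhill in electronic energy.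

Let us fix the ground for our energies: here the level is ωB97M-V/def2-TZVP//B3LYP-D3(BJ)/def2-SVP in the gas phase, energies are told in electronic energy and a barrier is measured from the reactant at its lowest located minimum, save where something else is named. The calculation places the saddle point at a 40.2 kcal/mol barrier above the reactant at its lowest located minimum, in electronic energy at ωB97M-V/def2-TZVP//B3LYP-D3(BJ)/def2-SVP in the gas phase. The blind forecast of 31.0 kcal/mol for the barrier in electronic energy above the reactant at its lowest located minimum at ωB97M-V/def2-TZVP//B3LYP-D3(BJ)/def2-SVP in the gas phase lies 9.2 kcal/mol under the calculated value.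

Now we walk through the kinds of energy on the board. Our next entry is a 37.6 kcal/mol barrier above the reactant at its lowest located minimum, in electronic energy with zero-point energy at ωB97M-V/def2-TZVP//B3LYP-D3(BJ)/def2-SVP in the gas phase. The activation quantity after that is the heat taken up at constant pressure in carrying a mole of reactant to the saddle point. For this step we write down a 38.0 kcal/mol barrier above the reactant at its lowest located minimum, in enthalpy at ωB97M-V/def2-TZVP//B3LYP-D3(BJ)/def2-SVP in the gas phase. Free energy comes next, with a 37.2 kcal/mol barrier above the reactant at its lowest located minimum, in free energy (harmonic, 1 atm) at ωB97M-V/def2-TZVP//B3LYP-D3(BJ)/def2-SVP in the gas phase. Treating the low modes separately, we arrive at a 37.2 kcal/mol barrier above the reactant at its lowest located minimum, in free energy (low modes after Grimme, 1 atm) at ωB97M-V/def2-TZVP//B3LYP-D3(BJ)/def2-SVP in the gas phase. Changing the standard state leaves us with a 37.2 kcal/mol barrier above the reactant at its lowest located minimum, in free energy (harmonic, 1 M) at ωB97M-V/def2-TZVP//B3LYP-D3(BJ)/def2-SVP in the gas phase and a 37.2 kcal/mol barrier above the reactant at its lowest located minimum, in free energy (low modes after Grimme, 1 M) at ωB97M-V/def2-TZVP//B3LYP-D3(BJ)/def2-SVP in the gas phase.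

We can also ask where the count begins. Starting from the end of the path itself, we have a 39.4 kcal/mol barrier above the minimum at the reactant end of the path, in electronic energy at ωB97M-V/def2-TZVP//B3LYP-D3(BJ)/def2-SVP in the gas phase.

Finally we look at where the step leads. The path ends with a -5.0 kcal/mol reaction energy between the minima at the two ends of the path, in electronic energy at ωB97M-V/def2-TZVP//B3LYP-D3(BJ)/def2-SVP in the gas phase. We also note a -7.2 kcal/mol reaction energy between the minima at the two ends of the path, in electronic energy at B3LYP-D3(BJ)/def2-SVP in the gas phase. The separate molecules show a -0.9 kcal/mol reaction energy between the separate, relaxed molecules of the two sides, in electronic energy at ωB97M-V/def2-TZVP//B3LYP-D3(BJ)/def2-SVP in the gas phase. The blind forecast of -12.0 kcal/mol for the reaction energy in electronic energy between the separate, relaxed molecules of the two sides at ωB97M-V/def2-TZVP//B3LYP-D3(BJ)/def2-SVP in the gas phase lies 11.1 kcal/mol under the calculated value.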